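Question: when `[N-]=[N+]=Nc1ccc(F)cc1` and `C#CCc1ccccn1` join into a ring, which of the two possible pairings of their ends comes to the lower barrier, and how do the two transition states compare?

Both paths start from the same two molecules and differ in which end of one meets which end of the other. In `Fc1ccc([N:2]=[N+:4]=[N-:8])cc1` the chain runs N2, N4, N8, with the fluorinated benzene ring on N2 and N8 at the open end. In `c1ccc(C[C:7]#[CH:5])nc1` C7 carries the methylene link to the pyridine ring, and C5 is the terminal carbon, with its hydrogen.

The substituted carbon at substituted nitrogen path is drawn `Fc1ccc([N:2]=[N+:4]=[N-:8])cc1.c1ccc(C[C:7]#[CH:5])nc1>>Fc1ccc(-[n:2]2[n:4][n:8][cH:5][c:7]2Cc2ccccn2)cc1`: N2-C7 forms and N8-C5 forms. The substituted carbon at terminal nitrogen path is drawn `Fc1ccc([N:2]=[N+:4]=[N-:8])cc1.c1ccc(C[C:7]#[CH:5])nc1>>Fc1ccc(-[n:2]2[n:4][n:8][c:7](Cc3ccccn3)[cH:5]2)cc1`: N2-C5 forms and N8-C7 forms. Each product has a five-membered ring. In `Fc1ccc(-[n:2]2[n:4][n:8][cH:5][c:7]2Cc2ccccn2)cc1` the two ring atoms that carry substituents, N2 and C7, are neighbours; in `Fc1ccc(-[n:2]2[cH:5][c:7](Cc3ccccn3)[n:8][n:4]2)cc1` C5 lies between them.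

What is open can be put as questions. How long are the two new bonds at each transition state? How far have they come? What barrier does each path show from the common zero?

By bond order is meant the Wiberg bond order in the IAO basis, at B3LYP-D3(BJ)/def2-SVP.

Take the pairing of N2 with C7. At its saddle point, N2-C7 at the transition state of the substituted carbon at substituted nitrogen path, 2.30 Å, is longer than N8-C5, 2.06 Å. Turning to the bond orders of this structure, the two forming bonds have made 23% of their change in bond order on average at the transition state of the substituted carbon at substituted nitrogen path.

Next comes the pairing of N2 with C5. Here the optimised saddle point has a different look: N2-C5 at the transition state of the substituted carbon at terminal nitrogen path, 2.19 Å, and N8-C7, 2.16 Å, are about the same. For its bond orders, the two forming bonds have made 23% of their change in bond order on average at the transition state of the substituted carbon at terminal nitrogen path.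

Now the energies. For these, unless something else is named, barriers are counted from the separated molecules and given in electronic energy, in the gas phase, at ωB97M-V/def2-TZVP//B3LYP-D3(BJ)/def2-SVP. From that common zero, going from the substituted carbon at terminal nitrogen path to the substituted carbon at substituted nitrogen path lowers the barrier in electronic energy above the separated molecules at ωB97M-V/def2-TZVP//B3LYP-D3(BJ)/def2-SVP in the gas phase by 3.7 kcal/mol, from 20.6 kcal/mol to 16.9 kcal/mol. As the verdict on the barriers, the substituted carbon at substituted nitrogen path is favoured over the substituted carbon at terminal nitrogen path, of the paths computed.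

In what do the two transition states differ? How evenly do the two new bonds form on each path? On this question, the synchronicity at the transition state of the substituted carbon at terminal nitrogen path, 0.99, is larger than that at the transition state of the substituted carbon at substituted nitrogen path, 0.85. Within the evenly forming pair, at the transition state of the substituted carbon at terminal nitrogen path, N8-C7 and N2-C5 are about equally far along.

Where on the way to the products does each saddle point stand? In the calculation, the transition state is early in both paths.

Do the two products differ in energy? On the two sides of the reaction, the reaction energy in electronic energy between the separate, relaxed molecules of the two sides at ωB97M-V/def2-TZVP//B3LYP-D3(BJ)/def2-SVP in the gas phase on the substituted carbon at terminal nitrogen path, -72.8 kcal/mol, and that on the substituted carbon at substituted nitrogen path, -72.9 kcal/mol, are about the same.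

A second set of barrier values remains: the barrier in electronic energy above the separated molecules at B3LYP-D3(BJ)/def2-SVP in the gas phase on the substituted carbon at terminal nitrogen path, 15.0 kcal/mol, is higher than that on the substituted carbon at substituted nitrogen path, 10.3 kcal/mol.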